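`N#C[C:6]([CH:1]=[CH2:2])=[CH2:9].C=C[CH:5]=[O:4]>>C=C[C@@H:5]1[CH2:9][C:6](C#N)=[CH:1][CH2:2][O:4]1`

`c1ccc([C:6]([CH:1]=[CH2:2])=[CH2:9])cc1.C=C[CH:5]=[O:4]>>C=C[C@@H:5]1[CH2:9][C:6](c2ccccc2)=[CH:1][CH2:2][O:4]1`

The two reactions drawn here belong to one class: read from left to right, each is a hetero-Diels-Alder reaction of a diene with a heterodienophile.

In both the cyano member and the phenyl member the partner of the diene is acrolein, an aldehyde whose C5 carries a vinyl group and a double bond to O4. Both dienes have a chain of four carbons, C9, C6, C1 and C2, with double bonds between C9 and C6 and between C1 and C2; C9 and C2 are its two methylene ends. Two bonds form, the same in both reactions: C9-C5 forms between one methylene end and the aldehyde carbon, and C2-O4 forms between the other methylene end and the aldehyde oxygen. No bond breaks as drawn. C5-O4, C9-C6 and C1-C2 each drop to a single bond, and C6-C1 rises to a double bond. The two members differ in one group, the substituent on C6: a cyano group in the cyano member, a phenyl ring in the phenyl member. C6 is an inner carbon of the diene and forms no bond to the aldehyde; it stands directly next to C9, an atom that does. Each product is a six-membered ring of O4, C5, C9, C6, C1 and C2, a dihydropyran with its ring double bond between C6 and C1. The vinyl group remains on C5, now a stereocentre, and the varied group remains on C6.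

Which barrier is the lower is said only for gaps over 1.0 kcal/mol; all barriers here come from one level, B3LYP-D3(BJ)/def2-SVP, in the gas phase; the two barriers have one kind of zero: the separated molecules; each structure is optimised at B3LYP-D3(BJ)/def2-SVP, and the harmonic frequencies are computed on it at the same level; zero-point-corrected means that the zero-point energy of the harmonic vibrations is added to the electronic energy.

In electronic energy the barrier is 22.2 kcal/mol for the cyano member and 19.5 kcal/mol for the phenyl member, a gap of 2.7 kcal/mol with the phenyl member as the lower.

The cyano member comes to a barrier of 23.9 kcal/mol in the zero-point-corrected energy, the phenyl member to one of 21.3 kcal/mol; between the two lies a gap of 2.6 kcal/mol, the phenyl member being the lower.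

From electronic energy to the zero-point-corrected energy the cyano member's barrier moves by +1.7 kcal/mol and the phenyl member's by +1.8 kcal/mol; taken as the phenyl member's barrier less the cyano member's, the gap is -2.7 kcal/mol in electronic energy and -2.6 kcal/mol in the zero-point-corrected energy, a move of 0.1 kcal/mol.

Taking the counted pairs of the class together, 509 pairs of 516 reactions, a single barrier moves by a median of 2.1 kcal/mol, the gap of a pair by a median of 0.2 kcal/mol, signs left aside; eight of ten gaps keep within 0.4 kcal/mol; where the gap is called in electronic energy, in 357 pairs, the order holds in the zero-point-corrected energy in 344, turns in none and is too close to call in 13; the count holds this pair too.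

If a further pair of this class is in question, what the gap is in electronic energy serves as the estimate in the zero-point-corrected energy, and 0.4 kcal/mol is what eight of ten keep within; a barrier by itself moves by 2.1 kcal/mol in the median, at least twice as far as a gap (0.2 kcal/mol); how true the harmonic treatment is lies outside these numbers.

This pair's gap moves by 0.1 kcal/mol, within the 0.4 kcal/mol that eight of ten keep; the phenyl member has the lower barrier in electronic energy and in the zero-point-corrected energy alike: the order holds.

How often such an estimate holds was counted on some computed cases of the class; for further cases it may hold less often.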